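I start from the drawing: `CCC(=O)[C@:5]1(CC)[CH2:1][C:9](=O)[O:8]1>>CCC(=O)[C:5](CC)=[CH2:1].O=[C:9]=[O:8]`. The ring has four atoms. C5 is a ring carbon with no hydrogen. It carries an ethyl group and a ketone carbonyl, and it is bonded to C1 and O8. C1 is the ring methylene. C9 is the lactone carbonyl carbon, and O8 is the ring oxygen that links C9 to C5.

Now the bonds, which I fix before anything else. C1-C9 breaks. C5-O8 breaks. C1-C5 rises to a double bond. O8-C9 rises to a double bond. C9 and O8 leave as carbon dioxide. C5 keeps its ethyl group and its ketone carbonyl.

The step drawn here, read from left to right, is a loss of carbon dioxide from a beta-lactone ([2+2] cycloreversion to an alkene).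

How high should the climb be? The forecaster reasoned that breaking both ring bonds through a four-center geometry should be orbitally awkward. It reasoned that C5-O8 should break first and leave positive charge on C5. The forecaster expected the ethyl group on C5 to lower the barrier and the ketone carbonyl to raise it. The forecaster judged that these two effects would roughly cancel. A barrier close to that of a plain alkyl-substituted lactone would then be expected. And the energy of the step? The forecaster thought that opening the ring and forming carbon dioxide should make the step clearly favourable. It expected conjugation of the new alkene with the ketone to add stabilization on the product side.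

Now I need a convention. Unless something else is named, an energy here is an electronic energy at ωB97M-V/def2-TZVP on geometries from B3LYP-D3(BJ)/def2-SVP in the gas phase, and a barrier is counted from the reactant at its lowest located minimum. For the climb to the saddle point, I take a barrier of 40.9 kcal/mol in electronic energy above the reactant at its lowest located minimum at ωB97M-V/def2-TZVP//B3LYP-D3(BJ)/def2-SVP in the gas phase. The blind forecast of 41.0 kcal/mol for the barrier in electronic energy above the reactant at its lowest located minimum at ωB97M-V/def2-TZVP//B3LYP-D3(BJ)/def2-SVP in the gas phase was 0.1 kcal/mol too high, which counts as a hit.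

The path has a starting point of its own, so I check that next. There I read a barrier of 40.9 kcal/mol in electronic energy above the minimum at the reactant end of the path at ωB97M-V/def2-TZVP//B3LYP-D3(BJ)/def2-SVP in the gas phase.

Next I keep the geometries and change the method. The barrier in electronic energy above the reactant at its lowest located minimum in the gas phase, always with the saddle point and the minima on both sides as optimised at B3LYP-D3(BJ)/def2-SVP, comes to 34.7 kcal/mol at B3LYP-D3(BJ)/def2-SVP, 32.2 kcal/mol at B3LYP-D3(BJ)/def2-TZVP, 39.1 kcal/mol at ωB97X-D/6-311+G(d,p) and 40.9 kcal/mol at ωB97M-V/def2-TZVP. I take the shifts one at a time. Going from B3LYP-D3(BJ)/def2-SVP to B3LYP-D3(BJ)/def2-TZVP//B3LYP-D3(BJ)/def2-SVP, in electronic energy in the gas phase, lowers the barrier, counted from the reactant at its lowest located minimum, by 2.5 kcal/mol. Going from B3LYP-D3(BJ)/def2-SVP to ωB97X-D/6-311+G(d,p)//B3LYP-D3(BJ)/def2-SVP, in electronic energy in the gas phase, raises the barrier, counted from the reactant at its lowest located minimum, by 4.4 kcal/mol.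

Last, where the step leads. The products are the unsaturated ketone and carbon dioxide. I write down a reaction energy in electronic energy between the minima at the two ends of the path at ωB97M-V/def2-TZVP//B3LYP-D3(BJ)/def2-SVP in the gas phase that comes to -10.5 kcal/mol. Beside it I put a reaction energy in electronic energy between the minima at the two ends of the path at B3LYP-D3(BJ)/def2-SVP in the gas phase that comes to -13.7 kcal/mol. The third entry is a reaction energy in electronic energy between the separate, relaxed molecules of the two sides at ωB97M-V/def2-TZVP//B3LYP-D3(BJ)/def2-SVP in the gas phase that comes to -7.5 kcal/mol. The blind forecast of -18.0 kcal/mol for the reaction energy in electronic energy between the separate, relaxed molecules of the two sides at ωB97M-V/def2-TZVP//B3LYP-D3(BJ)/def2-SVP in the gas phase was 10.5 kcal/mol too low.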